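The forecaster's first thought on seeing the structures was that a carbon-oxygen double bond should be much stronger than a carbon-sulfur double bond. Those structures are `CC(C)[C:7]([O:3][CH2:9][CH:2]=[CH2:8])=[S:4]>>CC(C)[C:7](=[O:3])[S:4][CH2:8][CH:2]=[CH2:9]`. In the starting material C7 carries an isopropyl group, a double bond to S4 and a single bond to O3, and O3 carries the allyl chain of C9, C2 and C8. As drawn, from left to right, this step is a concerted [3,3] rearrangement of an O-allylic thiono compound to the S-allylic thiolo compound. S4-C8 forms and O3-C9 breaks. C7-O3 rises to a double bond while S4-C7 drops to a single bond. At the other side of the ring, C9-C2 rises to a double bond and C2-C8 drops to a single bond. At the transition state the reacting atoms S4, C7, O3, C9, C2 and C8 form a ring of six atoms, in the chair form.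

The forecaster reasoned that the product should therefore lie well below the reactant. It reasoned that so strong a drive should give an early transition state, one still close to the reactant. O3-C9 should be stretched only somewhat at that point, and S4-C8 should still be long. The forecaster thought the large, polarizable sulfur would keep S4-C8 long and would help lower the barrier. The forecaster concluded that the step should go easily at mild temperatures.

Now the calculation, energies first. What follows is enthalpy at ωB97M-V/def2-TZVP on geometries from B3LYP-D3(BJ)/def2-SVP in the gas phase wherever nothing else is named, with each barrier counted from the reactant at its lowest located minimum. Overall the calculation puts a reaction energy in enthalpy between the separate, relaxed molecules of the two sides at ωB97M-V/def2-TZVP//B3LYP-D3(BJ)/def2-SVP in the gas phase that comes to -14.2 kcal/mol. The path runs in one stage. The climb to the transition state comes out as a 33.0 kcal/mol barrier in enthalpy above the reactant at its lowest located minimum at ωB97M-V/def2-TZVP//B3LYP-D3(BJ)/def2-SVP in the gas phase. The blind forecast of 22.0 kcal/mol for the barrier in enthalpy above the reactant at its lowest located minimum at ωB97M-V/def2-TZVP//B3LYP-D3(BJ)/def2-SVP in the gas phase was 11.0 kcal/mol too low.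

The next question is the pair of bonds at the two ends of the ring. For the bond that breaks, the calculation shows an O3-C9 distance of 1.43 Å at the reactant end of the path and then an O3-C9 distance of 1.88 Å at the transition state. The forecast of 1.95 Å for O3-C9 was 0.07 Å too long, which counts as a hit. The bond to sulfur comes next, with an S4-C8 distance of 1.84 Å at the product end of the path set beside an S4-C8 distance of 2.60 Å at the transition state. The forecast of 2.55 Å for S4-C8 was 0.05 Å too short, which counts as a hit.

Lengths are one measure; the electrons are another. Charges are IAO charges and bond orders are Wiberg bond orders in the IAO basis, at B3LYP-D3(BJ)/def2-SVP. The pair of bonds at the ends of the ring stands at a bond order of 0.45 for O3-C9 at the transition state and a bond order of 0.28 for S4-C8. At C7 the ring shows a bond order of 1.43 for C7-O3 and a bond order of 1.42 for S4-C7. Along the allyl chain it shows a bond order of 1.34 for C9-C2 and a bond order of 1.59 for C2-C8. At oxygen the calculation has O3 with a charge of -0.29 e at the reactant end of the path beside O3 with a charge of -0.38 e at the transition state. At sulfur it has S4 with a charge of -0.17 e at the reactant end of the path beside S4 with a charge of -0.18 e at the transition state.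

How far along the way is the step at the saddle point? S4-C8 has covered 29% of the way to its product bond order, and O3-C9 has covered 52% of the way to its product bond order. The two forming and breaking bonds have made 40% of their change in bond order on average. At the transition state, S4-C8 is less advanced than O3-C9. The blind forecast that the transition state would be early does not hold: the transition state is central.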